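The 4-chlorophenyl member: `O=[c:5]1[o:1][c:3](-c2ccc(Cl)cc2)[n:4][s:9]1>>O=[C:5]=[O:1].Clc1ccc([C:3]#[N+:4][S-:9])cc1`

The cyclopropyl member: `O=[c:5]1[o:1][c:3](C2CC2)[n:4][s:9]1>>O=[C:5]=[O:1].C1CC1[C:3]#[N+:4][S-:9]`

Each of the two reactions drawn here, read from left to right, is a loss of carbon dioxide from a 1,3,4-oxathiazol-2-one to a nitrile sulfide.

Same in both: a five-membered ring with a carbonyl group in it, and that ring comes apart. Going round, the ring runs C5, O1, C3, N4, S9 and back to C5, and the carbonyl oxygen on C5 is the unlabelled one. Two ring bonds break, C3-O1 and S9-C5, and no new bond forms as drawn. C5-O1 stays and is drawn as a double bond in the product; C3-N4 stays and is drawn as a triple bond in the product.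

The one thing changed is the group on C3. In the 4-chlorophenyl member it is a phenyl ring with chlorine at the para position; in the cyclopropyl member it is a cyclopropyl ring joined through one of its carbons. C3 is an end of a breaking bond, which puts the group directly on a reacting atom.

Each reaction gives two products. One is carbon dioxide, built from C5, O1 and the carbonyl oxygen. The other is a nitrile sulfide, a chain of C3, N4 and S9, with a positive formal charge on N4, a negative one on S9, and the group attached at C3.

Gaps of 1.0 kcal/mol or less are left uncalled; all barriers here are electronic energies in the gas phase; either member's barrier starts from the reactant at its lowest located minimum; one set of geometries, from B3LYP-D3(BJ)/def2-SVP, serves both levels.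

The barriers at M06-2X/def2-TZVP are 40.9 kcal/mol for the 4-chlorophenyl member and 39.4 kcal/mol for the cyclopropyl member: the two lie 1.5 kcal/mol apart, and the cyclopropyl member has the lower barrier.

The 4-chlorophenyl member comes to a barrier of 42.0 kcal/mol at ωB97M-V/def2-TZVP, the cyclopropyl member to one of 40.0 kcal/mol: the two lie 2.0 kcal/mol apart, and the cyclopropyl member has the lower barrier.

Set against M06-2X/def2-TZVP, ωB97M-V/def2-TZVP moves the 4-chlorophenyl member's barrier by +1.1 kcal/mol and the cyclopropyl member's by +0.6 kcal/mol; with its sign, as the cyclopropyl member's barrier less the 4-chlorophenyl member's, the gap reads -1.5 kcal/mol and then -2.0 kcal/mol: a move of 0.5 kcal/mol.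

Across 189 counted pairs of 157 reactions in this class, a barrier's move has a median size of 1.1 kcal/mol, a gap's move one of 0.1 kcal/mol, and eight of ten gaps move by no more than 0.3 kcal/mol; the order that is called at M06-2X/def2-TZVP, in 97 pairs, stands at ωB97M-V/def2-TZVP in 96, is turned round in none and is too close to call in 1; this pair is one of those counted.

Should a further pair of this class come up, the gap at M06-2X/def2-TZVP stands for the gap at ωB97M-V/def2-TZVP, give or take 0.3 kcal/mol in eight cases of ten; against a gap's 0.1 kcal/mol, a barrier's own median move is 1.1 kcal/mol: twice as much or more; these numbers are on the change of level alone, not on how true either level is.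

Worked on this pair: a move of 0.5 kcal/mol, beyond the 0.3 kcal/mol that eight of ten keep; and the order stands: the lower barrier is the cyclopropyl member's at M06-2X/def2-TZVP and at ωB97M-V/def2-TZVP.

How often such an estimate holds was counted on some computed cases of the class; for further cases it may hold less often.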